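The drawing `C/[CH:1]=[CH:9]/[CH:4]=[CH2:2].Fc1cccc(C[CH:6]=[O:8])c1>>C[C@H:1]1[CH:9]=[CH:4][CH2:2][C@H:6](Cc2cccc(F)c2)[O:8]1` sets a diene against an aldehyde. C2 is the bare methylene end of the diene, C6 is the carbonyl carbon with its fluorobenzyl group, and C1, the other diene end, bears a methyl group. The second member, `O=[N+]([O-])/[CH:1]=[CH:9]/[CH:4]=[CH2:2].Fc1cccc(C[CH:6]=[O:8])c1>>O=[N+]([O-])[C@H:1]1[CH:9]=[CH:4][CH2:2][C@H:6](Cc2cccc(F)c2)[O:8]1`, has a nitro group on C1 in place of the methyl group. The group that varies therefore sits on an atom that gains a bond. C1-O8 forms, C2-C6 forms, and a ring of six atoms closes. In the product C4-C9 has risen to a double bond, while C1-C9, C2-C4 and C6-O8 have each dropped to a single bond.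

What should the change do to the barrier? The forecaster reasoned that the carbonyl carbon would take electrons from the diene through C2. It expected that whatever enriched C2 would help and whatever drained C2 would hurt. A methyl group on C1 should push some density to C2 as a mild help. A nitro group on C1 should pull density onto its oxygens and leave C2 poor in electrons. The forecaster argued that two electron-poor partners would be a mismatch. It expected the methyl member to have the clearly lower barrier, and it guessed a figure for the gap.

What follows is electronic energy at ωB97M-V/def2-TZVP on geometries from B3LYP-D3(BJ)/def2-SVP in the gas phase, with each barrier counted from the separated molecules, wherever nothing else is named. On the two barriers, the blind forecast that the methyl member would have the lower barrier holds: the barrier in electronic energy above the separated molecules at ωB97M-V/def2-TZVP//B3LYP-D3(BJ)/def2-SVP in the gas phase for the nitro member, 26.3 kcal/mol, is higher than that for the methyl member, 21.2 kcal/mol. The barrier in electronic energy above the separated molecules at ωB97M-V/def2-TZVP//B3LYP-D3(BJ)/def2-SVP in the gas phase of the nitro member lies 5.1 kcal/mol above that of the methyl member. As to the size of the difference, the blind forecast of 5.0 kcal/mol for the gap by which the methyl member would lie below the other, both barriers taken in electronic energy above the separated molecules at ωB97M-V/def2-TZVP//B3LYP-D3(BJ)/def2-SVP in the gas phase, came out 0.1 kcal/mol too small, which counts as a hit.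

What happens at the reacting atoms in each transition state? By bond order is meant the Wiberg bond order in the IAO basis, by charge the IAO charge, at B3LYP-D3(BJ)/def2-SVP. The transition state is central in both members. The group stands on C1. The atom that C1 must bond is O8, and this is the atom to ask about next. The charge on O8 at the transition state of the nitro member, -0.43 e, is more positive than that at the transition state of the methyl member, -0.47 e. The other end of the diene shows -0.30 e on C2 at the transition state of the methyl member and -0.28 e on C2 at the transition state of the nitro member. Across the remaining measures of the saddle point, the two members are about the same in the mean share of their change in bond order that the two forming bonds have made, the charge on C1, the charge on C6 and the synchronicity, all at the transition state.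

Where does the step end? The reaction energy in electronic energy between the separate, relaxed molecules of the two sides at ωB97M-V/def2-TZVP//B3LYP-D3(BJ)/def2-SVP in the gas phase for the nitro member, -32.7 kcal/mol, is lower than that for the methyl member, -29.1 kcal/mol.

How do the two barriers stand with the method that made the geometries? The barrier in electronic energy above the separated molecules at B3LYP-D3(BJ)/def2-SVP in the gas phase for the methyl member, 15.3 kcal/mol, is lower than that for the nitro member, 20.0 kcal/mol.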